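How high is the barrier to turning the two aromatic rings of this amide against each other? The structure stands here: `FC(F)(F)c1cc(C(F)(F)F)cc(C(C)(C(=O)[N:4](C)[c:6]2cnc([cH:7][c:5]2-[c:8]2[c:1](ccc[cH:2]2)[Cl:10])N2C[C@H](O)CCC2)C)c1`. The energies and structures are those of OrbMol v2, a neural network potential. The bond C5-C8 joins a pyridine ring, which holds C5, to a benzene ring, which holds C8. The step is a biaryl-type turn through the plane. Around C5-C8, C1 bears a chlorine, C2 bears a hydrogen, C6 bears a nitrogen substituent and C7 bears a hydrogen. N4 carries a methyl group and an acyl group, whose carbonyl carbon leads on to a carbon with two methyl groups and a second benzene ring holding two trifluoromethyl groups. On the pyridine ring, the carbon beside C7 carries a piperidine ring, attached through the piperidine nitrogen and bearing a hydroxyl group.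

The drawing leaves the shape open. Which atoms pass each other when the rings share a plane? How far does the twist travel, and how near do the passing atoms come? Does the bond C5-C8 stretch along the way? What does the final form cost against the start? The potential was trained to match ωB97M-V/def2-TZVPD. The three points of the path give the shape. In the flat form C6 lines up with C2, and C7 with C1. Before the turn the twist of one ring against the other is about 50°, at the saddle point 2°, after the turn about 85°. The torsion angle C6-C5-C8-C1 measures -177° at the saddle point. C5-C8 goes from 1.49 Å before the turn to 1.51 Å in the transition structure and to 1.49 Å after the turn. The angle C6-C5-C8 goes from 123° before the turn to 125° at the saddle point and to 121° after the turn. Where C6 passes C2, the nearest approach is N4···H2 at 2.05 Å. At the saddle point, where C7 meets C1, H7···Cl10 is down to 2.20 Å.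

The zero is the starting form, with gas-phase electronic energy, unless noted. The turn has a 12.0 kcal/mol barrier in electronic energy. One initial conformer underlies the barrier. Alongside it stands a free energy barrier of 12.7 kcal/mol at 298 K (Grimme's treatment of low modes). Counted from the start, the final form is 3.0 kcal/mol higher in electronic energy. The final form faces a return barrier of 9.0 kcal/mol in electronic energy. The free energy of the step at 298 K comes to 2.1 kcal/mol. Only this passage was computed, not the one that brings C6 past C1.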